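Take the reacting atoms one by one, and read what sits on them off the reaction as drawn: `CCOc1cccc([C:7]#[N+:8][S-:6])c1.[CH:9]#[CH:1]>>CCOc1cccc(-[c:7]2[n:8][s:6][cH:1][cH:9]2)c1`. The step drawn here, read from left to right, is a 1,3-dipolar cycloaddition of a nitrile sulfide to an alkyne. What sits on C7? An aryl ring: a benzene ring with an ethoxy group at the meta position, so one ring carbon lies between the carbon bearing the ethoxy group and the carbon bonded to C7. And on N8 and S6? Neither carries a substituent. The three atoms form a chain, C7, N8, S6, with S6 at its end; as drawn, N8 has a formal positive charge and S6 a formal negative one, and C7-N8 is a triple bond. The partner, `[CH:9]#[CH:1]`, is acetylene: C9 and C1 are joined by a triple bond, and each bears one hydrogen and nothing else. Which bonds have to change? Two bonds form between the molecules. C7-C9 forms, joining the aryl-bearing carbon to one alkyne carbon, and S6-C1 forms, joining the sulfur end of the chain to the other alkyne carbon. The two triple bonds, C7-N8 and C9-C1, each end as a bond inside the new ring. What is new in the product, `CCOc1cccc(-[c:7]2[cH:9][cH:1][s:6][n:8]2)c1`? A five-membered ring of three carbons, one nitrogen and one sulfur, drawn with no formal charges. In it, C7 bears the aryl ring, C9 and C1 each bear their hydrogen, and S6 stands between N8 and C1. The geometries come from B3LYP-D3(BJ)/def2-SVP; the barriers, electronic energies in the gas phase, count from the separated molecules. This step's barrier is 12.8 kcal/mol at M06-2X/def2-TZVP and 11.4 kcal/mol at ωB97M-V/def2-TZVP: it moves by -1.4 kcal/mol. Of its class 298 steps are computed alike: for them that move has a median of -1.8 kcal/mol, and eight of ten lie between -2.5 kcal/mol and -1.2 kcal/mol: this step lies inside that span. The barrier at M06-2X/def2-TZVP with the class's median added came within 0.7 kcal/mol of the barrier at ωB97M-V/def2-TZVP in eight of ten or more of these steps: allow for as much on a next step of the class. On this step itself 12.8 kcal/mol with the median added gives 11.0 kcal/mol, 0.4 kcal/mol from the 11.4 kcal/mol at ωB97M-V/def2-TZVP: within that allowance.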